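`FC(F)(F)[C@H:8]([CH2:9][CH:5]=[CH2:7])[CH:3]=[CH2:1]>>FC(F)(F)/[CH:8]=[CH:3]\[CH2:1][CH2:7][CH:5]=[CH2:9]`

`CC[C@H:8]([CH2:9][CH:5]=[CH2:7])[CH:3]=[CH2:1]>>CC/[CH:8]=[CH:3]\[CH2:1][CH2:7][CH:5]=[CH2:9]`

One class holds both reactions shown: taken from left to right as drawn, either one is a Cope rearrangement.

The two reactions differ at a single place: the trifluoromethyl member carries a trifluoromethyl group on C8, and the ethyl member carries an ethyl group there. On the left-hand side of each stands an open chain of six carbons, read C1, C3, C8, C9, C5, C7, with a double bond at each end, C3-C1 and C5-C7, and the changed group as a branch on C8. On the right-hand side stands an open chain read C9, C5, C7, C1, C3, C8, and the changed group now extends it beyond C8. The atom labels apply to both reactions alike. C7-C1 is the new bond of the right-hand side, joining the two ends of the left-hand chain, and C9-C8 is lost. C5-C9 rises to a double bond, and C8-C3 rises to a double bond. C7-C5 drops to a single bond, and C3-C1 drops to a single bond. The changed group sits on C8 on each side, and C8 is an atom whose bonds change: it is an end of C9-C8 and of C8-C3. C1, an end of C7-C1, lies two bonds from C8, with C3 between them.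

Lower means further towards the negative; at 1.0 kcal/mol or less apart, two reaction energies are too close to call; structures are not part of the comparison: reactants and products are those optimised at B3LYP-D3(BJ)/def2-SVP for both levels; one definition serves both members: right-hand side less left-hand side, taken between the reactant and the product, each at its lowest located minimum; the four reaction energies are electronic energies, computed for the gas phase. The reaction energies at B3LYP/def2-SVP are 1.3 kcal/mol (the trifluoromethyl member) and -1.9 kcal/mol (the ethyl member): the ethyl member is lower in reaction energy by 3.2 kcal/mol. For the reaction energy at B3LYP-D3(BJ)/def2-SVP the calculation returns 1.6 kcal/mol for the trifluoromethyl member and -2.0 kcal/mol for the ethyl member; the ethyl member's reaction energy is the lower of the two, by 3.6 kcal/mol. Run the ethyl member's reaction forwards and the trifluoromethyl member's backwards, on paper: the energy of that exchange is the ethyl member's reaction energy less the trifluoromethyl member's. Putting B3LYP-D3(BJ)/def2-SVP in place of B3LYP/def2-SVP shifts the trifluoromethyl member's reaction energy by +0.3 kcal/mol and the ethyl member's by -0.1 kcal/mol; the difference reads -3.2 kcal/mol at B3LYP/def2-SVP and -3.6 kcal/mol at B3LYP-D3(BJ)/def2-SVP and so changes by 0.4 kcal/mol. Within the class (249 counted pairs from 192 reactions), a reaction energy shifts by 1.2 kcal/mol in the median, a difference by 0.9 kcal/mol (sizes only); eight in ten differences change by 1.7 kcal/mol at most; a lower member is named at B3LYP/def2-SVP in 201 pairs; at B3LYP-D3(BJ)/def2-SVP that member stays lower in 160, gives way in 2, and the call is too close in 39; this pair was itself counted. Looking ahead to the next pair of this class, carry the difference at B3LYP/def2-SVP over unchanged; eight times out of ten the difference at B3LYP-D3(BJ)/def2-SVP lies within 1.7 kcal/mol of that; in 160 of the 201 ranked pairs the lower member stays the same; the 0.9 kcal/mol of a difference compares with 1.2 kcal/mol for a reaction energy on its own: larger, though not double; the counts compare one setting with the other and give no verdict on either level. Held against that rule, this pair's difference changes by 0.4 kcal/mol, within the rule's 1.7 kcal/mol; at B3LYP/def2-SVP as at B3LYP-D3(BJ)/def2-SVP, the lower reaction energy belongs to the ethyl member.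

How often such an estimate holds was counted on some computed cases of the class; for further cases it may hold less often.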